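`COc1ccc([C@@H:3]2[CH2:2][C:5](C(F)(F)F)=[N:6]2)cc1>>COc1ccc(/[CH:3]=[N:6]/[C:5](C(F)(F)F)=[CH2:2])cc1`

`CCC(=O)[C@H:3]1[CH2:2][C:5](C(F)(F)F)=[N:6]1>>CCC(=O)/[CH:3]=[N:6]/[C:5](C(F)(F)F)=[CH2:2]`

One class holds both reactions shown: taken from left to right as drawn, either one is a four-electron ring opening of a 1-azetine.

One group is swapped between the two structures: the 4-methoxyphenyl member has a 4-methoxyphenyl group on C3, and the propanoyl member has a propanoyl group there. On the left-hand side of each reaction stands a four-membered ring made up of C2, C3, N6 and C5. C2 is a methylene carbon, C3 carries one hydrogen, and C5 carries a trifluoromethyl group and is double-bonded to N6. On the right-hand side of each reaction stands an open chain running C3, N6, C5, C2, with C2 now a terminal methylene.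

The same bond changes apply to both members. C2-C3 breaks, so the ring is gone. C5-N6 drops to a single bond. N6-C3 rises to a double bond, and so does C2-C5.

The changed group sits directly on C3, an atom whose bonds change. On the left-hand side, C3 is a ring carbon joined to C2 and N6; on the right-hand side, it is the end of the chain, double-bonded to N6. In the 4-methoxyphenyl member, a carbon of the benzene ring is bonded to C3, and the methoxy group stands further off, at the opposite position of that ring. In the propanoyl member, the carbonyl carbon is bonded to C3, and the ethyl group stands further off, beyond the carbonyl carbon.

What is compared throughout is the electronic reaction energy at B3LYP-D3(BJ)/def2-SVP; in the solvent model no structure is relaxed again: reactants and products stand as optimised in the gas phase; for both members the reaction energy is taken between the reactant and the product, each at its lowest located minimum, right-hand side less left-hand side; a difference of 1.0 kcal/mol or less is too close to call; above that, the lower reaction energy is the more negative or less positive one.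

For the reaction energy in the gas phase the calculation returns -16.3 kcal/mol for the 4-methoxyphenyl member and -10.0 kcal/mol for the propanoyl member; the 4-methoxyphenyl member's reaction energy is the lower of the two, by 6.3 kcal/mol.

In a conductor-like polarizable continuum model of toluene the reaction energy of the 4-methoxyphenyl member is -15.6 kcal/mol and that of the propanoyl member -9.2 kcal/mol: the 4-methoxyphenyl member is lower in reaction energy by 6.4 kcal/mol.

The difference, the propanoyl member's reaction energy less the 4-methoxyphenyl member's, is itself a reaction energy: that of a formal exchange, the propanoyl member's reaction run forwards and the 4-methoxyphenyl member's run backwards.

On going from the gas phase to the conductor-like model of toluene the reaction energy of the 4-methoxyphenyl member shifts by +0.7 kcal/mol, the one of the propanoyl member by +0.8 kcal/mol; the difference between the two changes by 0.1 kcal/mol, from +6.3 kcal/mol to +6.4 kcal/mol.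

The count for this class covers 313 pairs built from 264 reactions: a reaction energy shifts by 0.5 kcal/mol in the median, a difference by 0.2 kcal/mol (sizes only); eight in ten differences change by 0.5 kcal/mol at most; 232 pairs can be ranked in the gas phase, and in the conductor-like model of toluene the ranking is unchanged in 225, reversed in none and lost, as too close, in 7; that count includes this pair.

Given a further pair from this class, take the difference as it stands in the gas phase and use that value in the conductor-like model of toluene: eight pairs out of ten stay within 0.5 kcal/mol; the lower member stays the lower in 225 of 232 pairs that can be ranked; single reaction energies are shifted at least twice as much, 0.5 kcal/mol against 0.2 kcal/mol in the median; agreement between the two settings is counted; the accuracy of the continuum model is a separate matter.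

Held against that rule, this pair's difference changes by 0.1 kcal/mol, within the rule's 0.5 kcal/mol; and the 4-methoxyphenyl member keeps the lower reaction energy from the gas phase to the conductor-like model of toluene.

How often such an estimate holds was counted on some computed cases of the class; for further cases it may hold less often.

On the same geometries the more reliable ωB97M-V/def2-TZVP gives gas-phase reaction energies of -9.2 kcal/mol for the 4-methoxyphenyl member and -4.0 kcal/mol for the propanoyl member.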